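The same two molecules stand at the start of both paths: `C/[N:6]=[N+:4](\C)[N-:2]C1CC1` and `Cl[C:7]#[CH:9]`. The chain of three nitrogens runs N6, N4, N2. N6 bears a methyl group and is double-bonded to N4, N4 bears a methyl group and the formal positive charge, and N2 bears the cyclopropyl group and the formal negative charge. The alkyne has chlorine on C7 and hydrogen on C9. Its two carbons can meet the two ends of the chain, N6 and N2, in two ways, and the paths differ in that pairing.

Path 1 is drawn as `C/[N:6]=[N+:4](\C)[N-:2]C1CC1.Cl[C:7]#[CH:9]>>C[N:6]1[N:4](C)[N:2](C2CC2)[C:7](Cl)=[CH:9]1`. Here N6-C9 forms and N2-C7 forms, and the chlorine-bearing carbon ends up bonded to the cyclopropyl-bearing nitrogen. Path 2 is drawn as `C/[N:6]=[N+:4](\C)[N-:2]C1CC1.Cl[C:7]#[CH:9]>>C[N:6]1[N:4](C)[N:2](C2CC2)[CH:9]=[C:7]1Cl`. Here N6-C7 forms and N2-C9 forms, and the chlorine-bearing carbon ends up bonded to the methyl-bearing N6. In each product N6, N4, N2, C7 and C9 make up a five-membered ring, N6-N4 drops to a single bond, and C7-C9 drops from a triple to a double bond. The two products differ in the place of the chlorine on that ring.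

Several questions are open. How does each path reach its transition state? What barrier does each path have, and what sets the two transition states apart?

By bond order is meant the Wiberg bond order in the IAO basis, by charge the IAO charge, at B3LYP-D3(BJ)/def2-SVP. Take path 1, and ask how N6-C9 and N2-C7 stand at its transition state. In the calculation, N6-C9 has made 32% of its change in bond order at the transition state of path 1, and N2-C7 has made 27% of its change in bond order. For this pair of bonds, N6-C9 and N2-C7 are about equally far along at the transition state of path 1.

Path 2 poses the same question for its own pair: how do N6-C7 and N2-C9 stand? Here N6-C7 has made 31% of its change in bond order at the transition state of path 2, and N2-C9 has made 29% of its change in bond order. For these two bonds, N6-C7 and N2-C9 are about equally far along at the transition state of path 2. As for the place of these saddle points along the paths, the transition state is early in both paths.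

Next come the energies. Unless something else is named, an energy here is an electronic energy at ωB97M-V/def2-TZVP on geometries from B3LYP-D3(BJ)/def2-SVP in the gas phase, and a barrier is counted from the separated molecules. Path by path, the barrier in electronic energy above the separated molecules at ωB97M-V/def2-TZVP//B3LYP-D3(BJ)/def2-SVP in the gas phase on path 2, 14.5 kcal/mol, and that on path 1, 15.1 kcal/mol, are about the same. Stated as a gap, the barrier in electronic energy above the separated molecules at ωB97M-V/def2-TZVP//B3LYP-D3(BJ)/def2-SVP in the gas phase of path 1 and that of path 2 lie 0.6 kcal/mol apart, which counts as about the same. On these barriers, path 2 and path 1 lie too close to name a winner.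

And the products, with chlorine in different ring positions? Here the reaction energy in electronic energy between the separate, relaxed molecules of the two sides at ωB97M-V/def2-TZVP//B3LYP-D3(BJ)/def2-SVP in the gas phase on path 2, -61.8 kcal/mol, and that on path 1, -61.5 kcal/mol, are about the same.

What of the transition states themselves? At the two ends of the chain, the two paths are about the same in the charge on N6 and the charge on N2, all at the transition state. The next atoms to look at are the two alkyne carbons, whose nitrogen partners differ between the paths. Path 1 shows C9 with a charge of -0.23 e at the transition state of path 1 and C7 with a charge of -0.14 e. Path 2 shows C9 with a charge of -0.26 e at the transition state of path 2 and C7 with a charge of -0.11 e.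

The geometry calculations carry barriers of their own, and the barrier in electronic energy above the separated molecules at B3LYP-D3(BJ)/def2-SVP in the gas phase on path 2, 10.0 kcal/mol, and that on path 1, 10.7 kcal/mol, are about the same.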